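Which bonds have to be made and broken to get from one side of `[CH:9]#[N+:1][NH-:6].CC(=O)N(C)[CH:3]=[CH2:7]>>CC(=O)N(C)[C@H:3]1[CH:9]=[N:1][NH:6][CH2:7]1` to the other?

As drawn, from left to right, this step is a 1,3-dipolar cycloaddition of a nitrile imine to an alkene.

Two bonds have to be made: C9-C3 and N6-C7. Nothing is broken outright. C9-N1 is drawn as a triple bond on the left and as a double bond on the right, and C3-C7 drops to a single bond.

Two molecules stand on the left. The first, `[CH:9]#[N+:1][NH-:6]`, is a chain of three atoms, C9, N1 and N6: C9 carries one hydrogen, N1 carries the formal positive charge, and N6 carries one hydrogen and the formal negative charge. The second, `[CH2:7]=[CH:3]N(C)C(C)=O`, is an alkene with a methylene end at C7. Its other carbon, C3, carries one hydrogen and the amide nitrogen, and that nitrogen also bears a methyl group and an acetyl group.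

One neutral molecule stands on the right, `CC(=O)N(C)[C@H:3]1[CH:9]=[N:1][NH:6][CH2:7]1`, with a ring of five atoms running C3, C9, N1, N6, C7. C3 is a stereocentre in this product, and the amide nitrogen stands on it outside the ring.

One set of geometries, optimised at B3LYP-D3(BJ)/def2-SVP, serves both levels; the energies are electronic, in the gas phase; each reaction energy is taken between the separate, relaxed molecules of the two sides. For this step the calculation gives a reaction energy of -59.1 kcal/mol at M06-2X/def2-TZVP and of -62.7 kcal/mol at ωB97M-V/def2-TZVP; that is a shift of -3.6 kcal/mol. In this class, with 323 steps counted, the shift has a median of -3.4 kcal/mol, eight of ten from -4.1 kcal/mol to -2.9 kcal/mol; this step is among those counted and lies inside that span. Given a further step of the class, the estimate of the reaction energy at ωB97M-V/def2-TZVP is the value at M06-2X/def2-TZVP less 3.4 kcal/mol, allowing 0.7 kcal/mol, as far as that span reaches from the median; that margin is on the change of level alone. Applied to this step, the rule turns -59.1 kcal/mol into -62.5 kcal/mol (less 3.4 kcal/mol), where ωB97M-V/def2-TZVP gives -62.7 kcal/mol, 0.2 kcal/mol away, inside the margin.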